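A: The forecaster could see the structures, the bonds that change, the level, the medium and what was asked. No number of the calculation was in its view.

B: What did the structures show?

A: Here is the reaction: `[O:6]=[C:4](N1C[C@@H](SC2=C(N3C(=O)[C@@H]([C@H]3[C@H]2C)[C@@H](C)O)C(O)=O)C[C@H]1/C=C/c1ccsn1)[O:7][C:9](C)(C)[CH3:1]>>O=C(O)C1=C([C@H](C)[C@@H]2[C@H](C(=O)N21)[C@@H](C)O)S[C@@H]1CN([C@@H](C1)/C=C/c1nscc1)[C:4]([OH:6])=[O:7].[C:9](=[CH2:1])(C)C`.

B: And its class?

A: As drawn, the step is a loss of isobutene from a tert-butyl carbamate.

B: Which atoms matter on the left?

A: C4 is bonded to the ring nitrogen, doubly to O6 and singly to O7. O7 is bonded to C9, a carbon with three methyl groups. C1 is one of those methyl carbons, and it carries H1.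

B: And on the right?

A: O6-H1 forms, while O7-C9 and C1-H1 break. C4-O6 falls to a single bond, C4-O7 rises to a double bond, and C9-C1 turns into a double bond in the alkene.

B: What did the forecaster make of that?

A: The forecaster reasoned that tertiary C9 would stabilise positive charge well, so O7-C9 should stretch strongly. It expected a strongly polarised transition state, with a tert-butyl cation paired with a carbamate anion.

B: And the hydrogen?

A: The forecaster thought the nitrogen lone pair would make O6 more basic and help it pull the proton. The cleavage should run ahead of the transfer, and the forming O6-H1 bond should be somewhat long as a result.

B: And the energy?

A: In the forecaster's view the gas phase would give the separating charge no support. The forecaster reasoned that this should keep the barrier up. It also expected the tertiary centre and the donating nitrogen to hold the barrier down.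

B: What stands behind the numbers?

A: The neural network potential OrbMol v2 provided the energies and structures. The potential was fitted to ωB97M-V in def2-TZVPD. The electronic energies were corrected by a small network trained on similar steps at the potential's target DFT level. The scale is gas-phase electronic energy, from the starting minimum.

B: How high is the step, then?

A: The reactant faces a 42.3 kcal/mol barrier. The blind guess of 40.0 kcal/mol for the barrier turned out 2.3 kcal/mol too low. A single starting conformer stands behind the barrier.

B: And the balance between the two sides?

A: That comes out as a reaction energy of 11.6 kcal/mol between the two end minima, the products staying together as one complex.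

B: Now the geometry. What about the methyl carbon and its hydrogen?

A: The computation shows C1-H1 of length 1.09 Å at the reactant end of the path and C1-H1 measuring 1.28 Å in the transition structure. Bond orders are of Wiberg's kind, by GFN2-xTB. That same bond carries a C1-H1 bond order of 0.52 in the transition structure.

B: And the heavy atoms around C4 and in the alkene?

A: Around C4 the optimised structure shows a C4-O6 bond order of 1.32 and a C4-O7 bond order of 1.41. The alkene carbons show a C9-C1 bond order of 1.36.

B: What of the bond to the tertiary carbon?

A: O7-C9 carries an O7-C9 bond order of 0.24. Its lengths are O7-C9 measuring 1.46 Å at the reactant end and O7-C9 measuring 2.12 Å in the transition state. The guess of 2.40 Å for O7-C9 was 0.28 Å too long.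

B: That leaves the bond to O6.

A: The computed structures have O6-H1 of length 0.98 Å in the path's last minimum. The saddle point shows an O6-H1 bond order of 0.31 at the saddle, with O6-H1 of length 1.36 Å in the transition structure. The guess of 1.30 Å for O6-H1 proved 0.06 Å too short. Zero-point energy is missing from the electronic energies, and a hydrogen moves in this step.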